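Here is the step as drawn: `[c:8]1(cccc2c1oc(n2)C(F)(F)Sc1nccc(n1)C)[Cl:6].c1cc[c:4]([O-:7])cc1>>c1cc(nc(SC(F)(c2nc3c(o2)[c:8]([O:7][c:4]2ccccc2)ccc3)F)n1)C.[Cl-:6]`. I read the groups around the reacting atoms. C8 is a carbon of a benzene ring in the substrate, and it bears Cl6. One neighbour of C8 is a ring carbon with a hydrogen. The other neighbour of C8 is a fusion carbon. That fusion carbon bears the oxygen of a fused five-membered ring. The five-membered ring also holds a nitrogen. Its carbon between oxygen and nitrogen carries a carbon with two fluorines. A sulfur links that carbon to a six-membered ring with two nitrogens and a methyl group. In the other partner, O7 carries the negative charge and is bonded to C4 of a phenyl ring.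

Now I commit to the bond changes. One bond forms and one breaks. C8-O7 forms. C8-Cl6 breaks. The change drawn is an attack of an anion on a halogen-bearing aromatic carbon.

I have three questions. How long are the two bonds at the saddle point? Which partner gives electrons? What is the barrier?

I take the lengths picture by picture. In the reactant I have C8-Cl6 measuring 1.72 Å in the path's first minimum. The saddle point shows lengths of 1.73 Å for C8-O7 and 1.81 Å for C8-Cl6 at the saddle. In the product I have a C8-O7 separation of 1.37 Å at the product end.

I need one convention next: charges and Wiberg bond orders were taken from GFN2-xTB. What bond orders go with those lengths? The saddle point carries C8-O7 with a bond order of 0.54 in the transition state, beside C8-Cl6 with a bond order of 0.86. C4-O7 is drawn single on both sides. What is its bond order at the saddle point? The calculation shows C4-O7 with a bond order of 1.18.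

Now the electrons. In the calculation, the phenoxide has given up charge at the transition state, and the substrate has taken up charge at the saddle point.

I am ready for energies, and with them comes the setting: gas-phase electronic energy, with barriers counted from the complex of both partners, except where stated. A neural network potential named OrbMol v2 provided both geometries and energies. How high is the saddle point? The step carries a 22.0 kcal/mol barrier. What about the products? For them I get a reaction energy that comes to -11.9 kcal/mol from the first minimum to the last, with the products together as one complex. The barrier belongs to one starting conformer. The potential imitates ωB97M-V in def2-TZVPD. A shift fitted to DFT on related steps lowered the energy of the saddle point by three tenths of a kcal/mol.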